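`O=[C:4]([CH:1]=[N+:8]=[N-:5])[CH2:3]F`

Start with the two diazoketones as drawn. Each has the same core: a diazo carbon, C1, joined to the carbonyl carbon C4, with a methylene carbon, C3, on the other side of C4. One carries a fluorine on C3, `[N-:5]=[N+:8]=[CH:1][C:4](=O)[CH2:3]F`; the other carries a dioxolane ring on C3, `[N-]=[N+]=CC(=O)CC1OCCO1`. The dioxolane ring has five atoms, two of them oxygen. The step for the fluoro member is written `O=[C:4]([CH:1]=[N+:8]=[N-:5])[CH2:3]F>>[N:5]#[N:8].O=[C:4]=[CH:1][CH2:3]F`, and the member with the ring makes the same change at the same atoms. C3-C1 forms, C3-C4 breaks and C1-N8 breaks to release dinitrogen, all in the same step, and a ketene remains. The group that was changed sits right on an atom that gains one bond and loses another. In the fluoro member the fluorine is attached directly to that atom. In the other member C3 is bonded to the ring carbon between the two oxygens, and each oxygen is two bonds from C3.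

The forecaster pictured C3 bridging C4 and C1 and handing its bonding pair to the carbon that was losing nitrogen. It reasoned that groups pulling electron density off C3 would slow the shift. A fluorine directly on C3 should be a strong pull of that kind and should give nothing back to the bridging bond. The forecaster thought the ring oxygens would act more weakly on C3 at their greater distance. The larger carbon framework should also spread charge better. The forecaster concluded that the member with the ring would have the lower barrier, and it guessed how wide the gap would be.

Barriers are counted from the reactant at its lowest located minimum; unless something else is named they are given in electronic energy, in the gas phase, at ωB97M-V/def2-TZVP//B3LYP-D3(BJ)/def2-SVP. As to the direction, the blind forecast that the 1,3-dioxolan-2-yl member would have the lower barrier holds: the barrier in electronic energy above the reactant at its lowest located minimum at ωB97M-V/def2-TZVP//B3LYP-D3(BJ)/def2-SVP in the gas phase for the 1,3-dioxolan-2-yl member, 32.4 kcal/mol, is lower than that for the fluoro member, 36.7 kcal/mol. The blind forecast of 3.0 kcal/mol for the gap by which the 1,3-dioxolan-2-yl member would lie below the other, both barriers taken in electronic energy above the reactant at its lowest located minimum at ωB97M-V/def2-TZVP//B3LYP-D3(BJ)/def2-SVP in the gas phase, came out 1.3 kcal/mol too small, which counts as a hit. From member to member, the barrier in electronic energy above the reactant at its lowest located minimum at ωB97M-V/def2-TZVP//B3LYP-D3(BJ)/def2-SVP in the gas phase of the fluoro member lies 4.3 kcal/mol above that of the 1,3-dioxolan-2-yl member.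

Now to the transition states, and where each stands on the path. The bond orders are of Wiberg's kind, in the IAO basis and the charges are IAO charges, at B3LYP-D3(BJ)/def2-SVP. The transition state is central in both members. The group stands on C3. The bonds to ask about next are the two at that atom, C3-C1 and C3-C4. C3-C4 and C3-C1 are about equally far along at the transition state of the fluoro member. Next comes C1-N8, the bond to the departing dinitrogen. C1-N8 is further along than C3-C1 at the transition state of the fluoro member, and at the transition state of the fluoro member, C3-C4 is less advanced than C1-N8. C1-N8 is further along than C3-C1 at the transition state of the 1,3-dioxolan-2-yl member, and C1-N8 is further along than C3-C4 at the transition state of the 1,3-dioxolan-2-yl member. Set side by side, the two members are about the same in the share of its change in bond order that C3-C1 has made, the share of its change in bond order that C3-C4 has made, the share of its change in bond order that C1-N8 has made, the charge on C1 and the charge on N8, all at the transition state.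

The atom that carries the group comes next. The charge on C3 at the transition state of the fluoro member, 0.05 e, is more positive than that at the transition state of the 1,3-dioxolan-2-yl member, -0.27 e. The carbonyl carbon comes to a charge of 0.31 e on C4 at the transition state of the fluoro member, beside a charge of 0.33 e on C4 at the transition state of the 1,3-dioxolan-2-yl member.

At the end of the step stand dinitrogen and the ketene. The reaction energy in electronic energy between the separate, relaxed molecules of the two sides at ωB97M-V/def2-TZVP//B3LYP-D3(BJ)/def2-SVP in the gas phase for the fluoro member, -38.0 kcal/mol, is lower than that for the 1,3-dioxolan-2-yl member, -35.3 kcal/mol. A second pair of barriers comes from the method used for the geometries, where the barrier in electronic energy above the reactant at its lowest located minimum at B3LYP-D3(BJ)/def2-SVP in the gas phase for the fluoro member, 46.9 kcal/mol, is higher than that for the 1,3-dioxolan-2-yl member, 44.4 kcal/mol.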